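Which bonds have to be made and broken, named by their atom labels, in `C[N+:8]([C-:1](c1ccc(F)cc1)[CH:2]=[CH2:9])=[CH2:5]>>C[N:8]1[C:1](c2ccc(F)cc2)=[CH:2][CH2:9][CH2:5]1`, and what barrier does this step have?

As drawn, from left to right, this step is a 1,5-electrocyclisation of a C-vinyl azomethine ylide.

C5-C9 is the one bond that has to be made: it forms between two carbon atoms that are not bonded in the reactant. No bond has to be broken outright. N8-C5 drops to a single bond from the double bond drawn in the reactant, C2-C9 drops to a single bond in the same way, and C1-C2 rises to a double bond.

The reactant is a single open-chain molecule with no ring other than its aromatic one, neutral overall, with a formal positive charge on N8 and a formal negative charge on C1. N8 bears a methyl group, is joined to C1 by a single bond, and is joined to the methylene carbon C5 by a double bond. C1 bears a para-fluorophenyl group and the vinyl group, whose inner carbon C2 carries one hydrogen and whose outer carbon C9 is a methylene end. C5 and C9 thus stand at the two ends of a chain of five atoms, C5, N8, C1, C2 and C9, and each of these ends carries two hydrogens.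

The product `C[N:8]1[CH2:5][CH2:9][CH:2]=[C:1]1c1ccc(F)cc1` is a five-membered ring of one nitrogen and four carbons, closed by C5-C9, and it bears no formal charges. In it, N8 keeps its methyl group, C1 bears the para-fluorophenyl group on the ring's double bond to C2, and C5 and C9 are adjacent ring methylene groups.

On geometries from B3LYP-D3(BJ)/def2-SVP throughout: electronic energies in the gas phase, with barriers from the reactant at its lowest located minimum. From B3LYP/def2-SVP to B3LYP-D3(BJ)/def2-SVP this step's barrier goes from 10.6 kcal/mol to 10.6 kcal/mol: by 0.0 kcal/mol. For that change the class's median is -0.5 kcal/mol over 93 steps computed alike; eight of ten lie between -1.0 kcal/mol and +0.1 kcal/mol; this step lies inside that span. Between B3LYP/def2-SVP and B3LYP-D3(BJ)/def2-SVP the class's median move is small, -0.5 kcal/mol: on a next step of this class computed alike it is the allowance that counts: 0.6 kcal/mol around the barrier at B3LYP/def2-SVP with the median added, as in eight of ten or more of these steps. This step's own sum, 10.1 kcal/mol, misses its barrier at B3LYP-D3(BJ)/def2-SVP by 0.5 kcal/mol: within the allowance; with nothing added the two barriers lie 0.0 kcal/mol apart; this step is itself among the 93 steps counted.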